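`COC(=O)[C:7]1=[CH:6][C@@H:4]2[C@H](C(F)(F)F)C[C@H:2]1[O:9][C:1]2=O`

C7 carries the ester group and stands in a double bond to C6. C6 is joined to C4, and C4 holds the lactone carbonyl carbon C1 and sits next to the carbon with the trifluoromethyl group. C2 is joined to C7 and holds the ring oxygen O9, which is joined to C1. A methylene group links C2 to the carbon with the trifluoromethyl group. The reaction as drawn is `COC(=O)[C:7]1=[CH:6][C@@H:4]2[C@H](C(F)(F)F)C[C@H:2]1[O:9][C:1]2=O>>COC(=O)[C:7]1=[CH:2]C[C@@H](C(F)(F)F)[CH:4]=[CH:6]1.O=[C:1]=[O:9]`. As drawn, from left to right, this step is a retro-Diels-Alder loss of carbon dioxide from the bicyclic adduct of a 2-pyrone and an alkene. Which bonds must go? C4-C1 breaks and C2-O9 breaks.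

From the structures one would expect the electrons to shift in a closed loop, so the forecaster expected a single stage with no intermediate. The forecaster reasoned that the two breaking bonds would be unequally advanced. It reasoned that C2-O9 would go first, since breaking it should build allylic character across C2, C7 and C6. It reasoned that C4-C1 would be stiffer and less polarized, so that bond should lag and break later in the same descent. The height of the barrier was expected to come from the cost of sigma bonds breaking against pi bonds still incomplete. Both bonds should be substantially but incompletely broken at the energy peak, so the forecaster expected a transition state roughly midway, neither early nor product-like.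

Now to the calculation: the level is B3LYP-D3(BJ)/def2-SVP in the gas phase and the energies are given in electronic energy, unless something else is named; a barrier is counted from the minimum at the reactant end of the path. By bond order is meant the Wiberg bond order in the IAO basis, by charge the IAO charge.

How many stages does the path have? The blind forecast that the path would run in one stage holds: the path has a single stage.

Take C4-C1 and C2-O9. What has become of them in the middle of the stretch? At 50% of the stretch of the path in which the bonds change the electronic energy at B3LYP-D3(BJ)/def2-SVP in the gas phase is 31.1 kcal/mol above the minimum at the reactant end of the path, with C4-C1 at 1.81 Å (bond order 0.57), C2-O9 at 2.13 Å (0.30).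

Where, then, does the transition state lie? The transition state comes at 51% of the stretch of the path in which the bonds change. The blind forecast that the transition state would be central holds: judged by how far the bond changes have come at the transition state, 55% on average (under 40% early, over 60% late), the transition state is central; the per cent of the stretch says where it lies on the way, which is another measure.

Do C2-O9 and C4-C1 move in step, or one after the other? The blind forecast that C2-O9 would change before C4-C1 along the path holds: along the path C2-O9 changes before C4-C1. How far apart are the two bonds at their half-way marks? C2-O9 reaches half of its change at 39% of the stretch of the path in which the bonds change; C4-C1 reaches half of its change at 57% of that stretch.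

How high is the climb? The calculation gives a barrier in electronic energy above the minimum at the reactant end of the path at ωB97M-V/def2-TZVP//B3LYP-D3(BJ)/def2-SVP in the gas phase that comes to 37.2 kcal/mol. Beside it stands a barrier in electronic energy above the minimum at the reactant end of the path at B3LYP-D3(BJ)/def2-SVP in the gas phase that comes to 31.1 kcal/mol. The blind forecast of 30.0 kcal/mol for the barrier in electronic energy above the minimum at the reactant end of the path at B3LYP-D3(BJ)/def2-SVP in the gas phase lies 1.1 kcal/mol under the calculated value and counts as a hit.

What is left of C4-C1 and C2-O9 further on? At 96% of the stretch of the path in which the bonds change the electronic energy at B3LYP-D3(BJ)/def2-SVP in the gas phase is 12.1 kcal/mol above the minimum at the reactant end of the path, with C4-C1 at 2.36 Å (bond order 0.09), C2-O9 at 2.46 Å (0.03). At 96% of that stretch the path is not yet at its end: the energy there lies 21.1 kcal/mol above the minimum at the product end of the path. The step has a reaction energy in electronic energy between the minima at the two ends of the path at B3LYP-D3(BJ)/def2-SVP in the gas phase that comes to -9.0 kcal/mol.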